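`N#Cc1ccc([C@H:1]2[CH2:8][CH:4]=[N:3]2)cc1>>N#Cc1ccc(/[CH:1]=[N:3]/[CH:4]=[CH2:8])cc1`

`Fc1ccc([C@@H:1]2[CH2:8][CH:4]=[N:3]2)cc1>>Fc1ccc(/[CH:1]=[N:3]/[CH:4]=[CH2:8])cc1`

Each of the two reactions drawn here, read from left to right, is a four-electron ring opening of a 1-azetine.

A single change separates the two structures: the 4-cyanophenyl member has a cyano group at the para position of its phenyl ring, and the 4-fluorophenyl member has a fluorine atom there. Each reactant is a four-membered ring of three carbon atoms and one nitrogen atom, carrying the substituted phenyl ring on one ring carbon. Going round the ring, C1 bears that phenyl ring and one hydrogen and is bonded to N3 and to C8; C8 is a methylene carbon joined to C4; C4 bears one hydrogen and has a double bond to N3. In both members C8-C1 breaks, and no new bond forms between atoms that were apart. N3-C1 rises to a double bond, C8-C4 rises to a double bond, and C4-N3 drops to a single bond. C1 is an atom that loses a bond, and the phenyl ring is attached directly to it. The cyano group or the fluorine atom stands on the ring carbon para to that attachment, with the phenyl ring between it and the reacting atoms. Each product is an open chain: the substituted phenyl ring on C1, C1 double-bonded to N3, N3 singly bonded to C4, and C4 double-bonded to C8, a terminal methylene group.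

Each structure is the one optimised in the gas phase, with the solvent model added by a single-point calculation; gaps of 1.0 kcal/mol or less are left uncalled; electronic energy and the level B3LYP-D3(BJ)/def2-SVP apply to every barrier here; for either member a barrier is the height above the reactant at its lowest located minimum.

The 4-cyanophenyl member's barrier stands at 26.4 kcal/mol and the 4-fluorophenyl member's at 25.5 kcal/mol in the gas phase; the gap, 0.9 kcal/mol, is too close to call.

In a conductor-like polarizable continuum model of toluene the barrier is 26.8 kcal/mol for the 4-cyanophenyl member and 25.7 kcal/mol for the 4-fluorophenyl member, a gap of 1.1 kcal/mol with the 4-fluorophenyl member as the lower.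

Between the gas phase and the conductor-like model of toluene the two barriers move by +0.4 kcal/mol (the 4-cyanophenyl member) and +0.2 kcal/mol (the 4-fluorophenyl member); the 4-fluorophenyl member's barrier less the 4-cyanophenyl member's makes a gap of -0.9 kcal/mol before the change and of -1.1 kcal/mol after, a move of 0.2 kcal/mol.

Taking the counted pairs of the class together, 399 pairs of 336 reactions, by size, the median move is 0.2 kcal/mol for a barrier and 0.2 kcal/mol for a gap, and eight gaps of ten move by 0.5 kcal/mol or less; where the gap is called in the gas phase, in 266 pairs, the order holds in the conductor-like model of toluene in 256, turns in none and is too close to call in 10; this pair is among those counted.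

With a further pair of the class in view, the gap in the gas phase stands for the gap in the conductor-like model of toluene, give or take 0.5 kcal/mol in eight cases of ten; a single barrier moves no further here than a gap: 0.2 kcal/mol in the median against 0.2 kcal/mol; the 0.5 kcal/mol comes from the spread of the gaps' moves and says nothing of the error of the continuum model.

Here the gap moves by 0.2 kcal/mol, which is within the allowance of 0.5 kcal/mol; in the gas phase the two are too close to call; in the conductor-like model of toluene the 4-fluorophenyl member has the lower barrier.

How often such an estimate holds was counted on some computed cases of the class; for further cases it may hold less often.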